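What sits at the reacting atoms? In `C[C:3](C)=[CH:9]c1ccncc1` C3 bears two methyl groups and C9 bears a pyridyl ring and one hydrogen, and a double bond joins the two. In `[CH:8]#[N+:5][S-:7]` C8 bears one hydrogen and is triply bonded to N5, which carries the positive formal charge, while the terminal S7 carries the negative one. The step as drawn is `[CH:8]#[N+:5][S-:7].C[C:3](C)=[CH:9]c1ccncc1>>C[C:3]1(C)[S:7][N:5]=[CH:8][C@@H:9]1c1ccncc1`.

The step drawn here, read from left to right, is a 1,3-dipolar cycloaddition of a nitrile sulfide to an alkene.

Which bonds change? C8-C9 and S7-C3 form, C8-N5 drops to a double bond, and C9-C3 drops to a single bond. The product `CC1(C)SN=C[C@@H]1c1ccncc1` holds a five-membered ring.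

How high should the climb be? The forecaster reasoned that the dipole was very reactive and unstable. The forecaster expected the pyridyl ring to lower the frontier orbitals of the alkene and to help their interaction with the filled orbital of the dipole. The forecaster thought that the long bonds of sulfur would forgive the two methyl groups on C3. The forecaster pictured a transition state with C8-C9 more advanced than S7-C3. All of this should keep the barrier down.

How much energy should the step release? The forecaster expected a negative reaction energy because a weak dipole and a pi bond would be traded for a carbon-carbon sigma bond, a carbon-sulfur sigma bond and a carbon-nitrogen double bond. The forecaster reasoned that carbon-sulfur bonds were weaker than their oxygen analogues and that the quaternary center at C3 would cost a little more.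

And the barrier itself? Energies are given in electronic energy at ωB97M-V/def2-TZVP//B3LYP-D3(BJ)/def2-SVP in the gas phase, unless something else is named, and a barrier is counted from the separated molecules. The calculation finds a 10.0 kcal/mol barrier in electronic energy above the separated molecules at ωB97M-V/def2-TZVP//B3LYP-D3(BJ)/def2-SVP in the gas phase. The blind forecast of 12.0 kcal/mol for the barrier in electronic energy above the separated molecules at ωB97M-V/def2-TZVP//B3LYP-D3(BJ)/def2-SVP in the gas phase lies 2.0 kcal/mol over the calculated value and counts as a hit.

From which point does the count start? A second count shows a 16.1 kcal/mol barrier in electronic energy above the complex of the two partners at ωB97M-V/def2-TZVP//B3LYP-D3(BJ)/def2-SVP in the gas phase. The same question can be put at the level of the geometry. Counted from the complex of the two partners the barrier in electronic energy at B3LYP-D3(BJ)/def2-SVP in the gas phase is 7.9 kcal/mol higher than counted from the separated molecules. Keep basis-set superposition in mind: with a double-zeta basis, partners that sit close use each other's basis functions, so the complex and the saddle point both come out a few kcal/mol too low relative to the separated molecules.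

What do other levels make of the same saddle point? On the geometries optimised at B3LYP-D3(BJ)/def2-SVP, the saddle point's and those of the minima on both sides, the barrier in electronic energy above the separated molecules in the gas phase comes to 5.2 kcal/mol at B3LYP-D3(BJ)/def2-SVP, 7.9 kcal/mol at B3LYP-D3(BJ)/def2-TZVP, 11.4 kcal/mol at M06-2X/def2-TZVP and 10.0 kcal/mol at ωB97M-V/def2-TZVP. The shifts come next. Set against B3LYP-D3(BJ)/def2-SVP, B3LYP-D3(BJ)/def2-TZVP//B3LYP-D3(BJ)/def2-SVP raises the barrier, counted from the separated molecules, by 2.7 kcal/mol, both in electronic energy in the gas phase. In the same way, set against B3LYP-D3(BJ)/def2-SVP, M06-2X/def2-TZVP//B3LYP-D3(BJ)/def2-SVP raises the barrier, counted from the separated molecules, by 6.2 kcal/mol, both in electronic energy in the gas phase.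

Where does the step lead? The step has a reaction energy in electronic energy between the minima at the two ends of the path at ωB97M-V/def2-TZVP//B3LYP-D3(BJ)/def2-SVP in the gas phase that comes to -45.0 kcal/mol. It also has a reaction energy in electronic energy between the minima at the two ends of the path at B3LYP-D3(BJ)/def2-SVP in the gas phase that comes to -35.7 kcal/mol. Last stands a reaction energy in electronic energy between the separate, relaxed molecules of the two sides at ωB97M-V/def2-TZVP//B3LYP-D3(BJ)/def2-SVP in the gas phase that comes to -51.1 kcal/mol. The blind forecast of -45.0 kcal/mol for the reaction energy in electronic energy between the separate, relaxed molecules of the two sides at ωB97M-V/def2-TZVP//B3LYP-D3(BJ)/def2-SVP in the gas phase lies 6.1 kcal/mol over the calculated value.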